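The bonds to make and break can be read from the drawing, `CC[S@@:3](=O)[O:5][CH2:7][C:4]#[C:8]C1OCCO1>>CC[S:3](=O)(=[O:5])[C:8](C1OCCO1)=[C:4]=[CH2:7]`: C8-S3 forms and C7-O5 breaks. The step drawn here, read from left to right, is a [2,3] rearrangement of a propargyl sulfinate to an allenyl sulfone. The reactant is a sulfinate ester. Its sulfur, S3, is drawn with a defined configuration and bears an ethyl group, one doubly bonded oxygen and the singly bonded O5. O5 is joined to the methylene carbon C7, C7 to the alkyne carbon C4, and C4 is triply bonded to C8. C8, the other alkyne carbon, carries a dioxolane ring, a five-membered acetal ring attached through the carbon between its two oxygens. At the saddle point the reacting atoms S3, O5, C7, C4 and C8 form a ring of five atoms. In the product, O5-S3 rises to a double bond and C4-C7 rises to a double bond, while C8-C4, drawn triple in the reactant, is a double bond. S3 is now a sulfone sulfur on C8, which also keeps the dioxolane ring, C4 is the central allene carbon, and C7 is a terminal methylene end. Both barriers are electronic energies in the gas phase, counted from the reactant at its lowest located minimum, on geometries from B3LYP-D3(BJ)/def2-SVP. At B3LYP-D3(BJ)/def2-SVP this step's barrier is 27.4 kcal/mol, at B3LYP-D3(BJ)/def2-TZVP 22.3 kcal/mol: a move by -5.1 kcal/mol. In its class 85 steps are computed alike, median move -6.2 kcal/mol; eight of ten of those steps lie between -7.2 kcal/mol and -5.6 kcal/mol: this step lies over the upper end of that span. For a next step of this class computed alike, add the class's median to its barrier at B3LYP-D3(BJ)/def2-SVP and allow 1.0 kcal/mol either way for the barrier at B3LYP-D3(BJ)/def2-TZVP: of the steps counted, eight of ten or more bear that out. The bare distance between this step's two barriers is 5.1 kcal/mol; once the median is added the distance is 1.1 kcal/mol (the sum: 21.2 kcal/mol): outside the allowance. This step does not belong to the 85 steps counted.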